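The reactant `[CH3:2][CH:5](O)[CH2:8]O[C:4](=[O:9])NN` is a chain. At one end a hydrazino group sits on the carbonyl carbon C4, which bears the doubly bonded oxygen O9 and an ester oxygen. That ester oxygen is joined to the methylene carbon C8. C8 is joined to C5, which carries a hydroxyl group and the methyl carbon C2, and H2 is one of the methyl hydrogens. With its labels the step is written `NN[C:4](O[CH2:8][CH:5](O)[CH3:2])=[O:9]>>O[CH:5]=[CH2:2].NN[C:4]1([OH:9])O[CH2:8]1`. Two bonds form and two break. C8-C4 forms, and with the ester oxygen already joined to both carbons a ring of three atoms closes. O9-H2 forms, giving a hydroxyl group on C4. C5-C8 breaks, which frees the fragment of C5 and C2, and C2-H2 breaks. In the drawn structures C5-C2 rises to a double bond and C4-O9 drops to a single bond. The products are `[CH2:2]=[CH:5]O` and `NN[C:4]1([OH:9])[CH2:8]O1`. The reacting atoms C4, C8, C5, C2, H2 and O9 make up a ring of six atoms at the transition state.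

The forecaster reasoned that nothing in the structure eases this step. It reasoned that the carbon-carbon bond to be broken joins two saturated carbons, and that the methyl hydrogen has no acidifying neighbour. The forecaster judged that the small ring bearing a hydroxyl and a hydrazino group on one carbon would offer no compensating stabilization. The barrier was therefore expected to lie above ordinary pericyclic values. The transition state was expected to look like the products, so a late position was guessed. On the sequence, the forecaster pictured the move of C8 onto C4 as an internal substitution at an electrophilic carbon. It reasoned that the stretching carbon-carbon bond would leave carbanion character on C5, spread toward C2. Only then, the forecaster thought, would the methyl hydrogen become acidic enough to pass to O9, but this reasoning is mistaken: carbanion character on C5 would make that hydrogen less acidic, and it is cationic character there that would acidify it. On the forecaster's premise, the skeletal bond should change ahead of the hydrogen transfer, and the path through its one transition state was expected to run in two stages.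

Two conventions are needed to follow the path: barriers are counted from the minimum at the reactant end of the path; unless something else is named they are given in electronic energy, in the gas phase, at B3LYP-D3(BJ)/def2-SVP. In addition, charges are IAO charges and bond orders are Wiberg bond orders in the IAO basis. The place to look on the way up is the carbon skeleton around C8, set beside the two bonds to H2: at 27% of the stretch of the path in which the bonds change the electronic energy at B3LYP-D3(BJ)/def2-SVP in the gas phase is 68.0 kcal/mol above the minimum at the reactant end of the path, with C8-C4 at 2.00 Å (bond order 0.11), O9-H2 at 1.84 Å (0.04), C5-C8 at 2.07 Å (0.76), C2-H2 at 1.09 Å (0.90). The next thing to look at is the hydrogen between C2 and O9, at the top of the profile: at 73% of that stretch the energy is 98.2 kcal/mol, with C8-C4 at 1.63 Å (bond order 0.67), O9-H2 at 1.42 Å (0.27), C5-C8 at 2.42 Å (0.22), C2-H2 at 1.23 Å (0.61). As for where the top lies, the transition state comes at 73% of the stretch of the path in which the bonds change. On the position: the blind forecast that the transition state would be late does not hold: judged by how far the bond changes have come, the transition state is central.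

The sequence of the bond changes is read from where each one reaches its midpoint. For the skeletal bond, C5-C8 is half changed at 53% of the stretch of the path in which the bonds change. For the bond from the methyl carbon to hydrogen, C2-H2 is half changed at 78% of that stretch. On the sequence: the blind forecast that C5-C8 would change before C2-H2 along the path holds: along the path C5-C8 changes before C2-H2. On the shape of the path: the forecast that the path would run in two stages does not hold: the path has a single stage.

There remains the height of the climb. The calculation gives a barrier of 98.2 kcal/mol in electronic energy above the minimum at the reactant end of the path at B3LYP-D3(BJ)/def2-SVP in the gas phase. On the same geometries the calculation gives a barrier of 102.4 kcal/mol in electronic energy above the minimum at the reactant end of the path at ωB97M-V/def2-TZVP//B3LYP-D3(BJ)/def2-SVP in the gas phase. On the height: the blind forecast of 75.0 kcal/mol for the barrier in electronic energy above the minimum at the reactant end of the path at B3LYP-D3(BJ)/def2-SVP in the gas phase came out 23.2 kcal/mol too low.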